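`C[N:5]([SiH3:4])[C:7](c1ccc(F)cc1)=[O:1]`

What sits on the reacting atoms? N5 carries a methyl group and the silyl group, and it is bonded to C7. C7 carries a para-fluorophenyl ring and the doubly bonded O1. The reaction as drawn is `C[N:5]([SiH3:4])[C:7](c1ccc(F)cc1)=[O:1]>>C/[N:5]=[C:7](\c1ccc(F)cc1)[O:1][SiH3:4]`. As drawn, from left to right, this step is a 1,3-shift of a silyl group from nitrogen to oxygen. Read from the drawing, Si4-O1 forms, Si4-N5 breaks, N5-C7 rises to a double bond and C7-O1 drops to a single bond.

What should such a shift cost? The forecaster pictured silicon bridging N5 and O1 in the crossing region. It expected the carbonyl oxygen to be nucleophilic enough to attack silicon. It reasoned that long, flexible silicon bonds would ease that crossing. The forecaster argued that the stronger silicon-oxygen bond would be the main driving force, and it thought the lost delocalization of the nitrogen lone pair would pull the other way. The forecaster concluded that the product would lie below the reactant.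

A sceptic first asks what any energy here refers to. Energies are given in electronic energy at ωB97M-V/def2-TZVP//B3LYP-D3(BJ)/def2-SVP in the gas phase, unless something else is named, and a barrier is counted from the reactant at its lowest located minimum.

How high is the saddle point? The calculation finds a 9.8 kcal/mol barrier in electronic energy above the reactant at its lowest located minimum at ωB97M-V/def2-TZVP//B3LYP-D3(BJ)/def2-SVP in the gas phase. The blind forecast of 29.0 kcal/mol for the barrier in electronic energy above the reactant at its lowest located minimum at ωB97M-V/def2-TZVP//B3LYP-D3(BJ)/def2-SVP in the gas phase lies 19.2 kcal/mol over the calculated value.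

Is a bare electronic energy enough? Zero-point energy is the vibrational energy that a molecule keeps even at absolute zero. Including it leaves a 9.4 kcal/mol barrier in electronic energy with zero-point energy above the reactant at its lowest located minimum at ωB97M-V/def2-TZVP//B3LYP-D3(BJ)/def2-SVP in the gas phase. Going from electronic energy to electronic energy with zero-point energy at B3LYP-D3(BJ)/def2-SVP in the gas phase moves the barrier, counted from the reactant at its lowest located minimum, by 0.4 kcal/mol, which counts as about the same.

What of the thermal terms? For enthalpy, the calculation has a 9.0 kcal/mol barrier in enthalpy above the reactant at its lowest located minimum at ωB97M-V/def2-TZVP//B3LYP-D3(BJ)/def2-SVP in the gas phase. Going from electronic energy to enthalpy at B3LYP-D3(BJ)/def2-SVP in the gas phase moves the barrier, counted from the reactant at its lowest located minimum, by 0.8 kcal/mol, which counts as about the same.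

Free energy is the next thing to check, and the harmonic treatment yields a 9.8 kcal/mol barrier in free energy (harmonic, 1 atm) above the reactant at its lowest located minimum at ωB97M-V/def2-TZVP//B3LYP-D3(BJ)/def2-SVP in the gas phase. Going from electronic energy to free energy (harmonic, 1 atm) at B3LYP-D3(BJ)/def2-SVP in the gas phase moves the barrier, counted from the reactant at its lowest located minimum, by 0.0 kcal/mol, which counts as about the same.

Do the low modes need separate care? Their treatment after Grimme yields a 9.7 kcal/mol barrier in free energy (low modes after Grimme, 1 atm) above the reactant at its lowest located minimum at ωB97M-V/def2-TZVP//B3LYP-D3(BJ)/def2-SVP in the gas phase. Going from electronic energy to free energy (low modes after Grimme, 1 atm) at B3LYP-D3(BJ)/def2-SVP in the gas phase moves the barrier, counted from the reactant at its lowest located minimum, by 0.1 kcal/mol, which counts as about the same.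

Does the standard state matter? The harmonic treatment then comes to a 9.8 kcal/mol barrier in free energy (harmonic, 1 M) above the reactant at its lowest located minimum at ωB97M-V/def2-TZVP//B3LYP-D3(BJ)/def2-SVP in the gas phase. With the Grimme treatment, the figure is a 9.7 kcal/mol barrier in free energy (low modes after Grimme, 1 M) above the reactant at its lowest located minimum at ωB97M-V/def2-TZVP//B3LYP-D3(BJ)/def2-SVP in the gas phase.

From where should the count begin? The minimum at the reactant end of the path is a starting point of its own, and from it the calculation has a 9.8 kcal/mol barrier in electronic energy above the minimum at the reactant end of the path at ωB97M-V/def2-TZVP//B3LYP-D3(BJ)/def2-SVP in the gas phase.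

Where does the step lead? The path ends with a reaction energy of 3.2 kcal/mol in electronic energy between the minima at the two ends of the path at ωB97M-V/def2-TZVP//B3LYP-D3(BJ)/def2-SVP in the gas phase. The same two minima show a reaction energy of 4.7 kcal/mol in electronic energy between the minima at the two ends of the path at B3LYP-D3(BJ)/def2-SVP in the gas phase. The separated molecules show a reaction energy of 3.1 kcal/mol in electronic energy between the separate, relaxed molecules of the two sides at ωB97M-V/def2-TZVP//B3LYP-D3(BJ)/def2-SVP in the gas phase. The blind forecast of -3.0 kcal/mol for the reaction energy in electronic energy between the separate, relaxed molecules of the two sides at ωB97M-V/def2-TZVP//B3LYP-D3(BJ)/def2-SVP in the gas phase lies 6.1 kcal/mol under the calculated value.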